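Two bonds form in `C=CC[N+:7](=[CH2:5])[O-:9].C[C:6](C=O)=[CH2:1]>>C=CC[N:7]1[CH2:5][C@:6](C)(C=O)[CH2:1][O:9]1`: C5-C6 and O9-C1. As drawn, one reactant is an N-allyl nitrone with a methylene carbon doubly bonded to a positive nitrogen that carries a negative oxygen; the other is an aldehyde whose alkene bears a methyl group. The product is a saturated ring of five atoms. Partner A is `C=CC[N+:7](=[CH2:5])[O-:9]`, which bears C5, N7 and O9, and partner B is `[CH2:1]=[C:6](C)C=O`, which bears C1 and C6. In the calculation, where the path begins, the two partners lie side by side in one complex.

The IAO charges on the labelled atoms, at B3LYP-D3(BJ)/def2-SVP, in e, each at the reactant end of the path, at the transition state and at the product end: C5 -0.27, -0.16, -0.14; N7 0.29, 0.17, -0.08; O9 -0.49, -0.38, -0.32; C6 -0.06, -0.11, -0.04; C1 -0.21, -0.14, -0.06.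

N7 is the nitrogen drawn with the formal positive charge, bonded to the allyl group, the methylene carbon and the oxygen; the largest shift toward negative charge among the labelled atoms on the way to the transition state is N7's: 0.12 e. C5 is the methylene carbon of the nitrone and O9 the oxygen drawn with the formal negative charge, the two ends of the three-atom unit, and the two largest shifts toward positive charge among the labelled atoms on the way to the transition state are C5's and O9's: 0.11 e and 0.11 e.

Again reactant end, transition state, product end of the path: the Wiberg orders (IAO basis, at B3LYP-D3(BJ)/def2-SVP) of the bonds that change: C5-C6 0.02, 0.29, 0.92; O9-C1 0.05, 0.52, 0.95; C5-N7 1.58, 1.44, 1.02; C6-C1 1.80, 1.34, 0.97; N7-O9 1.32, 1.16, 0.96.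

O9-C1 joins the nitrone oxygen to the unsubstituted methylene end of the alkene, while C5-C6 joins the nitrone carbon to the alkene carbon that holds the methyl and aldehyde groups; at the transition state O9-C1, which forms, has gone through 52% of its change in bond order, the most among the bonds that form or break, and C5-C6, which forms, through 30%, the least. The reacting atoms make a ring of five atoms at the endo transition state, with the aldehyde group s-cis to the alkene. For the bending of the nitrone unit and of the alkene, the calculation finds that to reach their shapes at the transition state the two partners need about as much electronic energy at B3LYP-D3(BJ)/def2-SVP in the gas phase: partner A 13.5 kcal/mol, partner B 14.6 kcal/mol. Against this cost the C5 and O9 ends of partner A meet partner B with an electronic interaction energy of -26.0 kcal/mol between the two distorted partners at the transition state at B3LYP-D3(BJ)/def2-SVP in the gas phase.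

Added up over the changing bonds that end at one atom, the Wiberg orders at the reactant end of the path, at the transition state and at the product end come to: N7 (C5-N7 and N7-O9): 2.90, 2.60, 1.98, at the transition state neither lowest nor highest by as much as 0.10; C5 (C5-C6 and C5-N7): 1.60, 1.73, 1.94, at the transition state neither lowest nor highest by as much as 0.10; O9 (O9-C1 and N7-O9): 1.37, 1.68, 1.91, at the transition state neither lowest nor highest by as much as 0.10.

The closure of the ring through C5-C6 and O9-C1 has a 7.7 kcal/mol barrier in electronic energy above the separated molecules at ωB97M-V/def2-TZVP//B3LYP-D3(BJ)/def2-SVP in the gas phase.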